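Question: for the fragmentation `C=[C:3](O)[CH:5](O)[C:7](=O)[NH2:9]>>O=[C:7]=[CH:5]O.C=[C:3](O)[NH2:9]`, how does the barrier change when the level of theory changes while the structures stay the same?

The bonds change in a ring of four atoms at the saddle point: C3, C5, C7 and N9. In the reactant `C=[C:3](O)[CH:5](O)[C:7](=O)[NH2:9]`, C5 carries a hydroxyl group and is joined on one side to C3, the hydroxyl-bearing carbon of the terminal alkene, and on the other to C7, the carbonyl carbon of the primary amide. N9 is the amide nitrogen on C7. To reach the products, the amino group has to pass from C7 to C3. C3-N9 forms. C7-N9 breaks. C5-C3 breaks. C5-C7 rises to a double bond. C5 and C7 leave as `O=[C:7]=[CH:5]O`, in which C7 holds two double bonds, one to oxygen and one to C5. C3 keeps its alkene and its hydroxyl group and now bears N9, which gives `C=C(N)O`. One molecule becomes two in the same step.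

The saddle point and the minima on both sides were optimised at B3LYP-D3(BJ)/def2-SVP; each of the other levels is a single point on those structures. As a convention, unless something else is named, an energy here is an electronic energy at B3LYP-D3(BJ)/def2-SVP in the gas phase, and a barrier is counted from the minimum at the reactant end of the path.

Three things are open. What does the dispersion term do to the barrier? Which way does each of the two other levels move it, and by how much? How high is the barrier at each level?

On the dispersion term, the calculation gives this result: at B3LYP-D3(BJ)/def2-SVP, in electronic energy, the D3(BJ) dispersion term lowers the barrier, counted from the minimum at the reactant end of the path, by 1.3 kcal/mol. For the next level the calculation finds that, in electronic energy in the gas phase, the change from B3LYP-D3(BJ)/def2-SVP to M06-2X/def2-TZVP//B3LYP-D3(BJ)/def2-SVP raises the barrier, counted from the minimum at the reactant end of the path, by 6.4 kcal/mol. For the remaining level it finds that, in electronic energy in the gas phase, the change from B3LYP-D3(BJ)/def2-SVP to ωB97M-V/def2-TZVP//B3LYP-D3(BJ)/def2-SVP raises the barrier, counted from the minimum at the reactant end of the path, by 7.1 kcal/mol.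

Now the heights themselves. According to the calculation, keeping the structures of the saddle point and of the minima on both sides as B3LYP-D3(BJ)/def2-SVP gave them, the barrier in electronic energy above the minimum at the reactant end of the path in the gas phase is 90.0 kcal/mol at B3LYP-D3(BJ)/def2-SVP, 91.3 kcal/mol at B3LYP/def2-SVP, 96.4 kcal/mol at M06-2X/def2-TZVP and 97.1 kcal/mol at ωB97M-V/def2-TZVP.

The last matter is the energy of the two fragments against the reactant. At the level of the geometry the calculation gives a reaction energy of 43.5 kcal/mol in electronic energy between the minima at the two ends of the path at B3LYP-D3(BJ)/def2-SVP in the gas phase. With the dispersion term left out it gives a reaction energy of 42.9 kcal/mol in electronic energy between the minima at the two ends of the path at B3LYP/def2-SVP//B3LYP-D3(BJ)/def2-SVP in the gas phase. The next single point gives a reaction energy of 46.5 kcal/mol in electronic energy between the minima at the two ends of the path at M06-2X/def2-TZVP//B3LYP-D3(BJ)/def2-SVP in the gas phase. The final single point gives a reaction energy of 46.8 kcal/mol in electronic energy between the minima at the two ends of the path at ωB97M-V/def2-TZVP//B3LYP-D3(BJ)/def2-SVP in the gas phase.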